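`FC(F)(F)[C:7]1=[CH:3][C@@H:4](C2CC2)[O:5]1>>FC(F)(F)[C:7](/[CH:3]=[CH:4]/C1CC1)=[O:5]`

`CC(=O)c1ccc([C@H:4]2[CH:3]=[C:7](C(F)(F)F)[O:5]2)cc1>>CC(=O)c1ccc(/[CH:4]=[CH:3]/[C:7](C(F)(F)F)=[O:5])cc1`

The pair shown is made of two reactions of a single class: from left to right as drawn, a four-electron ring opening of a 2H-oxete each time.

The single change between the two structures is the group on C4: a cyclopropyl group in the cyclopropyl member, a 4-acetylphenyl group in the 4-acetylphenyl member. On the left-hand side of each reaction stands a four-membered ring of C7, C3, C4 and O5, in which O5 is bonded to both C7 and C4 and a double bond joins C7 and C3. C4 is the saturated ring carbon, bearing one hydrogen atom and the varied group. On the right-hand side stands an open chain: a ketone with O5 as the carbonyl oxygen on C7, and a carbon-carbon double bond between C3 and C4. The O5-C4 bond breaks. O5-C7 rises to a double bond, C3-C4 rises to a double bond, and C7-C3 drops to a single bond. The varied group sits directly on C4, an atom whose bonds change, on each side of both reactions: on the left on a ring atom bonded to O5, on the right at the end of the chain, trans to C7 across the new double bond. In the cyclopropyl member, C4 is bonded to one carbon of a three-membered ring. In the 4-acetylphenyl member, C4 is bonded to one carbon of a benzene ring, and the acetyl group stands para to that carbon.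

The reaction energies compared are electronic ones, from the single level B3LYP-D3(BJ)/def2-SVP; either member's reaction energy is a difference between the reactant and the product, each at its lowest located minimum: right-hand side less left-hand side; in the solvent model no structure is relaxed again: reactants and products stand as optimised in the gas phase; a difference of 1.0 kcal/mol or less is too close to call; above that, the lower reaction energy is the more negative or less positive one.

The reaction energies in the gas phase are -30.8 kcal/mol (the cyclopropyl member) and -32.8 kcal/mol (the 4-acetylphenyl member); the 4-acetylphenyl member's reaction energy is the lower of the two, by 2.0 kcal/mol.

The cyclopropyl member's reaction energy in a conductor-like polarizable continuum model of toluene amounts to -31.5 kcal/mol, the 4-acetylphenyl member's to -33.5 kcal/mol; the two differ by 2.0 kcal/mol, with the 4-acetylphenyl member the lower.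

The difference, the 4-acetylphenyl member's reaction energy less the cyclopropyl member's, is itself a reaction energy: that of a formal exchange, the 4-acetylphenyl member's reaction run forwards and the cyclopropyl member's run backwards.

As the medium changes, the cyclopropyl member's reaction energy shifts by -0.7 kcal/mol, the 4-acetylphenyl member's by -0.7 kcal/mol: the difference stays at -2.0 kcal/mol, the same to the tenth.

Within the class (368 counted pairs from 264 reactions), by size, reaction energies shift by 0.5 kcal/mol in the median and differences change by 0.3 kcal/mol; eight in ten differences change by no more than 0.6 kcal/mol; 303 pairs can be ranked in the gas phase, and in the conductor-like model of toluene the ranking is unchanged in 295, reversed in none and lost, as too close, in 8; this pair is part of that count.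

If the pair is a new one of this class, the difference in the gas phase serves as the estimate in the conductor-like model of toluene, to within 0.6 kcal/mol eight times out of ten; of the 303 ranked pairs the ranking survives in 295; single reaction energies are shifted more, but less than twice as much: 0.5 kcal/mol against 0.3 kcal/mol in the median; the accuracy of the continuum model is not what these counts test.

The rule holds exactly here: the difference is the same to the tenth at both settings; the 4-acetylphenyl member stays the lower member, in the gas phase and in the conductor-like model of toluene.

How often such an estimate holds was counted on some computed cases of the class; for further cases it may hold less often.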